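`C/N=[C:5](N)/[C:1](=[C:9](\C)N)[NH2:4]`

An amino group sits on each of the three carbons C1, C5 and C9 in the step `C/N=[C:5](N)/[C:1](=[C:9](\C)N)[NH2:4]>>C/N=[C:5](\N)[C:9](C)(N)[C-:1]=[NH2+:4]`. What is called its class here: steps of two public data sets, computed anew, whose bonds form, break and change in order between the same elements and in the same pattern as this one's. The reactant is an open chain of three carbons with C1 in the middle. C5 is the carbon of an amidine unit: beside its amino group it carries a double bond to a nitrogen that bears a methyl group, and a single bond ties it to C1. C1 and C9 are joined by a carbon-carbon double bond. C1 bears the amino nitrogen N4 as its third substituent, and C9 bears a methyl group and an amino group. The reactant is neutral, and as drawn it has no formal charges and no ring. None of the three reacting carbons carries a hydrogen, and N4 has two hydrogens on both sides of the reaction, so no hydrogen changes place.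

Four bonds change in this one step. C5-C9 forms and C5-C1 breaks, so the amidine carbon C5 passes from C1 to C9. C1-C9 drops to a single bond, and C1-N4 rises to a double bond. At the saddle point C5, C1 and C9 form a three-membered ring, and C1-N4 lies outside it.

The new bond makes C9 a saturated carbon with four substituents: its methyl group, its amino group, C5 and C1. C1 now has two neighbours, C9 and N4, and carries a formal negative charge, while N4 carries a formal positive charge.

On geometries from B3LYP-D3(BJ)/def2-SVP throughout: electronic energies in the gas phase, with barriers from the minimum at the reactant end of the path. From M06-2X/def2-TZVP to ωB97M-V/def2-TZVP this step's barrier goes from 60.0 kcal/mol to 59.1 kcal/mol: by -0.9 kcal/mol. Its class, 116 steps computed alike, has a median of -0.3 kcal/mol for that change, with eight of ten from -1.1 kcal/mol to +0.6 kcal/mol: this step lies inside that span. A small median move, -0.3 kcal/mol: what counts on a next step of this class computed alike is the allowance, 0.9 kcal/mol around the barrier at M06-2X/def2-TZVP with the median added: it held in eight of ten or more of these steps. For this step the sum is 59.7 kcal/mol and the barrier at ωB97M-V/def2-TZVP 59.1 kcal/mol: 0.6 kcal/mol apart, within the allowance; without the median added the miss is 0.9 kcal/mol; this step is itself among the 116 steps counted.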